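Look at the reaction as drawn, `C/[C:5](N)=[C:8](/O)[CH:3]=[O:9]>>C[C@@:5]1(N)[O:9][CH:3]=[C:8]1O`. What sits on or next to the reacting atoms? C5 carries a methyl group and an amino group, C8 carries a hydroxyl group, and C3 is the carbon of an aldehyde group, with its one hydrogen and with O9 as its oxygen.

What changes in this step is this: a carbon-oxygen bond forms, a carbon-carbon single bond becomes a double bond, a carbon-carbon double bond becomes a single bond and a carbon-oxygen double bond becomes a single bond; the class of this step holds steps that start from one molecule, taken from a public data set and computed anew, that share one pattern of such changes with it. For the class it counts which bonds change and which of them share an atom, nothing else in the molecule; no member has more than 9 non-hydrogen atoms.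

So what do you have in front of you in this case? The reactant is one open chain of four carbons, in which C5 and C8 are joined by a double bond and C3 hangs on C8 by a single bond. Which two atoms have to meet? Follow the run C5, C8, C3, O9: its two ends are the atoms that join, and C5-O9 forms. Along the run, C8-C5 drops to a single bond, C8-C3 rises to a double bond and C3-O9 drops to a single bond. At the saddle point the reacting atoms form a ring of four atoms.

And what is new in the product? It has a ring of four atoms, closed through oxygen. C5 now bears four different groups: the methyl group, the amino group, O9 and C8. C8 bears the hydroxyl group, C3 bears its hydrogen, and O9 stands between C3 and C5.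

Both barriers are electronic energies in the gas phase, counted from the minimum at the reactant end of the path, on geometries from B3LYP-D3(BJ)/def2-SVP. 43.3 kcal/mol at B3LYP-D3(BJ)/def2-SVP, 40.2 kcal/mol at ωB97M-V/def2-TZVP: this step's barrier moves by -3.1 kcal/mol between the two. For that change the class's median is -2.1 kcal/mol over 123 steps computed alike; eight of ten lie between -4.3 kcal/mol and -0.6 kcal/mol; this step lies inside that span. A median move of -2.1 kcal/mol is less than the scatter around it: the allowance counts for more than the median; for a next step computed alike expect the barrier at ωB97M-V/def2-TZVP within 2.2 kcal/mol of its barrier at B3LYP-D3(BJ)/def2-SVP plus the class's median: of the steps counted, eight of ten or more bear that out. This step's own barriers, 43.3 kcal/mol at B3LYP-D3(BJ)/def2-SVP and 40.2 kcal/mol at ωB97M-V/def2-TZVP, differ by 3.1 kcal/mol; the class's median added gives a sum of 41.2 kcal/mol, 1.0 kcal/mol away: within the allowance. This step belongs to the 123 steps counted.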